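Start with the bonds that have to be made and broken. In `C[SiH:5](C)[O:1]/[CH:7]=[CH:3]\[C:6](c1ccc(Br)cc1)=[O:8]>>C[SiH:5](C)[O:8]/[C:6](c1ccc(Br)cc1)=[CH:3]\[CH:7]=[O:1]`, O8-Si5 forms and O1-Si5 breaks. Now follow the atoms along the chain between the two oxygens. C6-C3 rises to a double bond and C7-O1 rises to a double bond, while O8-C6 drops to a single bond and C3-C7 drops to a single bond. So the silicon, with its two methyl groups and its hydrogen, leaves O1 and arrives on O8, and the double bonds of the chain swap places. The ring carrying the bromine stays on C6 throughout. As drawn, from left to right, this step is a 1,5-shift of a silyl group between the two oxygens of a silyl enol ether of a 1,3-dicarbonyl compound.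

What do you want to know about this step? How high is the saddle point between the two ends? When somebody quotes "the barrier", which number do they mean, given that one saddle point can be quoted in several kinds of energy? And where does the path end, measured against where it began?

Let us fix the ground rules before any number comes in: what follows is electronic energy at ωB97M-V/def2-TZVP on geometries from B3LYP-D3(BJ)/def2-SVP in the gas phase wherever nothing else is named, with each barrier counted from the reactant at its lowest located minimum. For the move of silicon from O1 to O8, the calculation gives a barrier in electronic energy above the reactant at its lowest located minimum at ωB97M-V/def2-TZVP//B3LYP-D3(BJ)/def2-SVP in the gas phase that comes to 7.6 kcal/mol.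

What happens as you leave the bare electronic energy behind? Take the vibrations of the molecule at rest next, and you arrive at a barrier in electronic energy with zero-point energy above the reactant at its lowest located minimum at ωB97M-V/def2-TZVP//B3LYP-D3(BJ)/def2-SVP in the gas phase that comes to 7.5 kcal/mol. Next comes a barrier in enthalpy above the reactant at its lowest located minimum at ωB97M-V/def2-TZVP//B3LYP-D3(BJ)/def2-SVP in the gas phase that comes to 6.7 kcal/mol.

Now for the quantity that goes into the rate constant of a step: the reversible work, at fixed temperature and pressure, of bringing the reactant up to the saddle point. For this saddle point you get a barrier in free energy (harmonic, 1 atm) above the reactant at its lowest located minimum at ωB97M-V/def2-TZVP//B3LYP-D3(BJ)/def2-SVP in the gas phase that comes to 11.1 kcal/mol. Handle the low modes another way, and the step shows a barrier in free energy (low modes after Grimme, 1 atm) above the reactant at its lowest located minimum at ωB97M-V/def2-TZVP//B3LYP-D3(BJ)/def2-SVP in the gas phase that comes to 9.5 kcal/mol.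

What about the standard state? Change it on the harmonic route, and the calculation has a barrier in free energy (harmonic, 1 M) above the reactant at its lowest located minimum at ωB97M-V/def2-TZVP//B3LYP-D3(BJ)/def2-SVP in the gas phase that comes to 11.1 kcal/mol. Change it on the low-mode route, and you find a barrier in free energy (low modes after Grimme, 1 M) above the reactant at its lowest located minimum at ωB97M-V/def2-TZVP//B3LYP-D3(BJ)/def2-SVP in the gas phase that comes to 9.5 kcal/mol.

So where does the step lead? The step has a reaction energy of 0.9 kcal/mol in electronic energy between the minima at the two ends of the path at ωB97M-V/def2-TZVP//B3LYP-D3(BJ)/def2-SVP in the gas phase. It also shows a reaction energy of 0.3 kcal/mol in electronic energy between the minima at the two ends of the path at B3LYP-D3(BJ)/def2-SVP in the gas phase.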